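What does it cost to run `CN/[C:4](=[N:7]/[H])[CH:8](C)C[CH:6]=[CH2:5]>>CN[C:4]#[N:7].C[CH:8]1C[CH:6]1[CH3:5]`, and what does the transition state look like?

Let us begin with what the forecaster could see, and what it could not. It could see the structures, the bonds that change, the level and the medium, and it could see no number of the calculation. You can read the same drawing yourself. In the reactant, C4 carries a double bond to N7, a methylamino group and a single bond to C8. H7 sits on N7. C8 carries a methyl group and a methylene group, and that methylene leads on to C6, which is double-bonded to the end carbon C5.

Now follow the bonds. Two bonds form and two break in this step: H7-N7 breaks and C5-H7 forms, while C8-C4 breaks and C8-C6 forms. The new bond closes a three-membered ring of C8, the methylene carbon and C6. C4-N7 rises to a triple bond, and C6-C5 drops to a single bond.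

The forecaster pictured six atoms in a cyclic array: H7, N7, C4, C8, C6 and C5. It judged the whole change to be expensive. It reasoned that a carbon-carbon single bond would have to break while a three-membered ring formed in the same motion. The hydrogen would also have to travel from nitrogen to carbon across a ring being compressed. It thought the methyl on C8 and the methylamino group on C4 would help a little, but it judged that no group was positioned to lower the barrier dramatically. The forecaster expected the breaking C8-C4 bond to be well stretched at the transition state. It reasoned that the forming C8-C6 bond should still be long, since the ring should close late and the hydrogen transfer should lead. The forecaster concluded that bond breaking and bond making should both be roughly half advanced, and that the transition state should be central.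

Now let us turn to the calculation, and the first thing to settle is the height of the climb. Unless something else is named, an energy here is an electronic energy at ωB97M-V/def2-TZVP on geometries from B3LYP-D3(BJ)/def2-SVP in the gas phase, and a barrier is counted from the minimum at the reactant end of the path. With the saddle point and the minima on both sides kept as optimised at B3LYP-D3(BJ)/def2-SVP, the barrier in electronic energy above the minimum at the reactant end of the path in the gas phase comes to 81.4 kcal/mol at B3LYP-D3(BJ)/def2-SVP, 86.1 kcal/mol at M06-2X/def2-TZVP and 88.1 kcal/mol at ωB97M-V/def2-TZVP. The blind forecast of 50.0 kcal/mol for the barrier in electronic energy above the minimum at the reactant end of the path at ωB97M-V/def2-TZVP//B3LYP-D3(BJ)/def2-SVP in the gas phase came out 38.1 kcal/mol too low. Next comes a reaction energy in electronic energy between the minima at the two ends of the path at ωB97M-V/def2-TZVP//B3LYP-D3(BJ)/def2-SVP in the gas phase that comes to 21.3 kcal/mol. As for the form of the path, the path runs in one stage.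

The carbon skeleton is our next stop. The path opens with C8-C4 at 1.53 Å at the reactant end of the path, and the saddle point has C8-C4 at 2.18 Å at the transition state. The forecast of 2.20 Å for C8-C4 came out 0.02 Å too long, which counts as a hit. The ring bond ends the path with C8-C6 at 1.53 Å at the product end of the path, and the saddle point has C8-C6 at 2.03 Å at the transition state. The forecast of 2.20 Å for C8-C6 came out 0.17 Å too long.

Then look at the moving hydrogen. The optimised structures show H7-N7 at 1.02 Å at the reactant end of the path and then H7-N7 at 1.37 Å at the transition state. On its new partner, the saddle point has C5-H7 at 1.29 Å, and the path closes with C5-H7 at 1.10 Å at the product end of the path.

The charges are IAO charges and the bond orders are of Wiberg's kind, in the IAO basis, at B3LYP-D3(BJ)/def2-SVP. The bond order of C8-C6 at the transition state, 0.44, is smaller than that of C5-H7, 0.51, and the bond order of H7-N7 at the transition state, 0.38, and that of C8-C4, 0.39, are about the same. The two bonds that stay bonds throughout show a C4-N7 bond order of 2.24 at the transition state and a C6-C5 bond order of 1.32. At the nitrogen, the computed path has a charge of -0.54 e on N7 at the reactant end of the path and then a charge of -0.41 e on N7 at the transition state. At the receiving carbon, it has a charge of -0.30 e on C5 at the reactant end of the path and then a charge of -0.42 e on C5 at the transition state.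

Finally, where does the saddle point stand along the path? C5-H7 stands at 54% of its change in bond order, and C8-C6 stands at 47% of its change in bond order. H7-N7 stands at 59% of its change in bond order, and C8-C4 stands at 60% of its change in bond order. At the transition state, C8-C4 and H7-N7 are about equally far along. On average the four forming and breaking bonds stand at 55% of their change in bond order at the transition state, and the step has a synchronicity of 0.94 at the transition state. The blind forecast that the transition state would be central holds: the transition state is central.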